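One group is all we change: a 3-furyl group gives way to a methoxycarbonyloxy group. We write both reactions on the board, the 3-furyl member as `Clc1ccc([CH:2]=[N+:4]=[N-:6])cc1.c1cc(C[C:9]#[CH:1])co1>>Clc1ccc([C@H:2]2[N:4]=[N:6][CH:1]=[C:9]2Cc2ccoc2)cc1` and the methoxycarbonyloxy member as `Clc1ccc([CH:2]=[N+:4]=[N-:6])cc1.COC(=O)OC[C:9]#[CH:1]>>COC(=O)OC[C:9]1=[CH:1][N:6]=[N:4][C@@H:2]1c1ccc(Cl)cc1`. The diazo partner `[N-:6]=[N+:4]=[CH:2]c1ccc(Cl)cc1` is common to both, and so is the alkyne, up to the methylene carbon on C9. Reading the drawings, C2 bonds to C9 and N6 bonds to C1, so two bonds form and a five-membered ring closes. C2-N4 drops to a single bond, and C1-C9 drops from a triple to a double bond. The changed group stands on that methylene carbon, which is next to C9, and C9 gains a bond. The group itself sits on no reacting atom.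

So we have three questions on the board. What does the swap do to the barrier? What happens at C2-C9, the new bond at C9, and what happens at N6-C1, at the other alkyne carbon? And where does the step end in each member?

We need one convention for the energies: here the level is ωB97M-V/def2-TZVP//B3LYP-D3(BJ)/def2-SVP in the gas phase, energies are told in electronic energy and a barrier is measured from the separated molecules, save where something else is named. For the barrier, the calculation tells us that from the methoxycarbonyloxy member to the 3-furyl member the barrier in electronic energy above the separated molecules at ωB97M-V/def2-TZVP//B3LYP-D3(BJ)/def2-SVP in the gas phase goes up by 2.1 kcal/mol, from 13.5 kcal/mol to 15.6 kcal/mol.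

Now we look at each transition state, and one more convention comes with it: by bond order is meant the Wiberg bond order in the IAO basis, at B3LYP-D3(BJ)/def2-SVP. We begin at C2-C9, the bond whose carbon carries the methylene. How long is it in each member, and what share of its change in bond order has it made? Then we put the same two questions to N6-C1. The two members are about the same in the C2-C9 distance, the N6-C1 distance, the share of its change in bond order that C2-C9 has made and the share of its change in bond order that N6-C1 has made, all at the transition state.

Within one member, how do the two new bonds stand against each other? At the transition state of the 3-furyl member, C2-C9 and N6-C1 are about equally far along. And where on the path do we find the saddle points? In the calculation, the transition state is early in both members.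

The step ends in the five-membered rings of `Clc1ccc([C@H]2N=NC=C2Cc2ccoc2)cc1` and `COC(=O)OCC1=CN=N[C@@H]1c1ccc(Cl)cc1`. Setting these two ends side by side, the reaction energy in electronic energy between the separate, relaxed molecules of the two sides at ωB97M-V/def2-TZVP//B3LYP-D3(BJ)/def2-SVP in the gas phase for the methoxycarbonyloxy member, -56.9 kcal/mol, is lower than that for the 3-furyl member, -54.8 kcal/mol.

Finally, what do the barriers look like at the level of the geometries? The barrier in electronic energy above the separated molecules at B3LYP-D3(BJ)/def2-SVP in the gas phase for the methoxycarbonyloxy member, 8.2 kcal/mol, is lower than that for the 3-furyl member, 10.8 kcal/mol.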